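The diene `[CH2:2]=[CH:5]/[CH:7]=[CH:8]/[N+](=O)[O-]` bears a nitro group on C8, one terminus of its four-carbon chain, while the other terminus, C2, is an unsubstituted methylene end. In the alkene `[CH2:1]=[CH:9]C(=O)NC` the methylamide carbonyl sits on C9, and C1 is a plain methylene carbon. As drawn, `O=[N+]([O-])/[CH:8]=[CH:7]/[CH:5]=[CH2:2].CNC(=O)[CH:9]=[CH2:1]>>CNC(=O)[C@@H:9]1[CH2:2][CH:5]=[CH:7][C@@H:8]([N+](=O)[O-])[CH2:1]1` closes a six-membered carbocycle: C2-C9 forms and C8-C1 forms, C5-C7 rises to a double bond, and C2-C5, C7-C8 and C9-C1 each drop to a single bond. The substituted carbon of each partner thus bonds to the unsubstituted end of the other. The located saddle point is the exo one, with the amide carbonyl s-cis to the C9-C1 double bond and with a ring of six reacting atoms.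

How high is the barrier of this saddle point, and what exactly does that phrase denote? A convention comes before any value: unless something else is named, an energy here is an electronic energy at ωB97M-V/def2-TZVP on geometries from B3LYP-D3(BJ)/def2-SVP in the gas phase, and a barrier is counted from the separated molecules. Under that convention the calculation gives a 16.3 kcal/mol barrier in electronic energy above the separated molecules at ωB97M-V/def2-TZVP//B3LYP-D3(BJ)/def2-SVP in the gas phase.

What does each successive kind of energy do to this value? With vibrational zero-point terms included one obtains an 18.3 kcal/mol barrier in electronic energy with zero-point energy above the separated molecules at ωB97M-V/def2-TZVP//B3LYP-D3(BJ)/def2-SVP in the gas phase. The thermal step beyond that leads to a 17.4 kcal/mol barrier in enthalpy above the separated molecules at ωB97M-V/def2-TZVP//B3LYP-D3(BJ)/def2-SVP in the gas phase. The free energy comes next, as a 31.5 kcal/mol barrier in free energy (harmonic, 1 atm) above the separated molecules at ωB97M-V/def2-TZVP//B3LYP-D3(BJ)/def2-SVP in the gas phase. A different handling of the softest vibrations yields a 32.3 kcal/mol barrier in free energy (low modes after Grimme, 1 atm) above the separated molecules at ωB97M-V/def2-TZVP//B3LYP-D3(BJ)/def2-SVP in the gas phase. The standard state of a free energy for dissolved species is the reference concentration, conventionally one mole per litre, at which every species is taken, in place of the reference pressure used for gases. On that reference the same saddle point carries a 30.4 kcal/mol barrier in free energy (low modes after Grimme, 1 M) above the separated molecules at ωB97M-V/def2-TZVP//B3LYP-D3(BJ)/def2-SVP in the gas phase.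

From where is the count taken, and which other starting point do two reacting molecules offer? For the second starting point the computed value is a 21.1 kcal/mol barrier in electronic energy above the complex of the two partners at ωB97M-V/def2-TZVP//B3LYP-D3(BJ)/def2-SVP in the gas phase. The corresponding free energy is a 24.7 kcal/mol barrier in free energy (low modes after Grimme, 1 M) above the complex of the two partners at ωB97M-V/def2-TZVP//B3LYP-D3(BJ)/def2-SVP in the gas phase. As to the distance between the two zeros at the level of the geometries, counted from the complex of the two partners the barrier in electronic energy at B3LYP-D3(BJ)/def2-SVP in the gas phase is 8.4 kcal/mol higher than counted from the separated molecules. One caution: in a basis of this size each partner borrows the other's basis functions once the two are close, which lowers the complex and the transition state by a few kcal/mol against the separated molecules (basis-set superposition).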